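Look at `CC[CH:5]([OH:8])[CH2:1]O.[NH:6]=[CH2:7]>>CC[CH:5]=[O:8].O[CH2:1][CH2:7][NH2:6]`: you have to make C1-C7 and N6-H8, and you have to break C1-C5 and H8-O8. Its class: steps of two public data sets, computed anew, in which bonds between the same elements form, break and change their order in the same pattern.

What are the two molecules? On the left stands a vicinal diol, `CCC(O)CO`, a chain of four carbons with a hydroxyl group on each of two neighbouring carbons. Its partner is methanimine, `[CH2:7]=[NH:6]`, an imine with one carbon, C7, doubly bonded to one nitrogen, N6.

What sits at the reacting atoms? C5 bears an ethyl group, one hydrogen, C1 and the hydroxyl oxygen O8, and O8 carries H8. C1 is a methylene carbon that bears the second hydroxyl group, and that group stays out of the list of changing bonds. C7 bears two hydrogens, and N6 bears one.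

So what happens to the diol? It is cut between its two oxygen-bearing carbons: C1-C5 breaks, and C1 takes up its new bond to C7 of the imine. H8 leaves O8 and ends up on N6, so H8-O8 breaks and N6-H8 forms. C5-O8 rises to a double bond, and C7-N6 drops to a single bond. At the saddle point the reacting atoms form a ring of six atoms: C1, C5, O8, H8, N6 and C7.

And what do you have on the right? One product is propanal, `CC[CH:5]=[O:8]`, with C5 now an aldehyde carbon that bears the ethyl group and one hydrogen. The other is ethanolamine, `[NH2:6][CH2:7][CH2:1]O`, with a new carbon-carbon bond and an amino nitrogen, N6, that bears two hydrogens.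

Both barriers are electronic energies in the gas phase, counted from the separated molecules, on geometries from B3LYP-D3(BJ)/def2-SVP. The barrier of this step: 56.9 kcal/mol at B3LYP/def2-SVP; 49.8 kcal/mol at B3LYP-D3(BJ)/def2-SVP; the move, -7.1 kcal/mol. That move has a median of -6.7 kcal/mol in its class (130 steps computed alike) and runs from -8.1 kcal/mol to -5.5 kcal/mol in eight of ten: this step lies inside that span. A next step of this class computed alike: its barrier at B3LYP/def2-SVP plus the class's median, give or take 1.4 kcal/mol, is what to expect at B3LYP-D3(BJ)/def2-SVP: it held in eight of ten or more of these steps. This step's own sum, 50.2 kcal/mol, misses its barrier at B3LYP-D3(BJ)/def2-SVP by 0.4 kcal/mol: within the allowance; with nothing added the two barriers lie 7.1 kcal/mol apart; this step is one of the 130 steps counted.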